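`CC(=O)[N-:9]/[N+:2](C)=[N:8]/C(F)(F)F.Br[C:4]#[CH:5]>>CC(=O)[N:9]1[N:2](C)[N:8](C(F)(F)F)[CH:5]=[C:4]1Br`

`CC/[N:8]=[N+:2](\C)[N-:9]C(C)=O.Br[C:4]#[CH:5]>>CC[N:8]1[N:2](C)[N:9](C(C)=O)[C:4](Br)=[CH:5]1`

Taken from left to right as drawn, the one reaction is a 1,3-dipolar cycloaddition of an azimine to an alkyne and so is the other.

Same in both the trifluoromethyl member and the ethyl member: the left-hand side is an azimine plus bromoacetylene, and the right-hand side is one five-membered ring. The azimine is a chain of three nitrogens, N9-N2-N8. N9 carries an acetyl group and the formal negative charge, N2 carries a methyl group and the formal positive charge, and N2 and N8 share a double bond. In the alkyne, C4 carries the bromine and C5 the hydrogen. The ring on the right-hand side runs N9, N2, N8, C5, C4 and carries no formal charges. It has two bonds that the left-hand side lacks: N8-C5 and N9-C4. N8-N2 drops to a single bond, and the triple bond C5-C4 is a double bond on the right-hand side. The one changed group is on N8: a trifluoromethyl group in the trifluoromethyl member, an ethyl group in the ethyl member. On both sides it sits directly on an atom whose bonds change: on the left-hand side on N8 of the N8-N2 double bond, on the right-hand side on ring atom N8, bonded to C5.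

The four numbers rest on the structures optimised in the gas phase; neither the kind of energy nor the level changes: each number is an electronic reaction energy at B3LYP-D3(BJ)/def2-SVP; right-hand side less left-hand side, taken between the separate, relaxed molecules of the two sides: that is either member's reaction energy; lower means further towards the negative; at 1.0 kcal/mol or less apart, two reaction energies are too close to call.

In the gas phase the reaction energy of the trifluoromethyl member is -68.3 kcal/mol and that of the ethyl member -68.2 kcal/mol, 0.1 kcal/mol from each other: no lower member is named.

The trifluoromethyl member has a reaction energy of -65.3 kcal/mol in a conductor-like polarizable continuum model of acetonitrile, the ethyl member one of -61.7 kcal/mol; the trifluoromethyl member's reaction energy is the lower of the two, by 3.6 kcal/mol.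

On paper, the ethyl member's reaction forwards and the trifluoromethyl member's backwards add up to an exchange, whose energy is the ethyl member's reaction energy less the trifluoromethyl member's.

The step from the gas phase to the conductor-like model of acetonitrile changes the reaction energy of the trifluoromethyl member by +3.0 kcal/mol and that of the ethyl member by +6.5 kcal/mol; that takes the difference from +0.1 kcal/mol to +3.6 kcal/mol: a change of 3.5 kcal/mol.

For this class the count runs over 570 pairs, which draw on 377 reactions: 1.4 kcal/mol is the median size of a difference's change, 6.7 kcal/mol that of a reaction energy's shift; in eight pairs out of ten the change is 3.1 kcal/mol or less; a lower member can be named in the gas phase in 447 pairs: in the conductor-like model of acetonitrile the same member is lower in 399, the other in 4, and the call is too close in 44; this pair was itself counted.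

For a pair of the class that was not counted, take the difference in the conductor-like model of acetonitrile to be its value in the gas phase: within 3.1 kcal/mol of that value eight times out of ten; in 399 of the 447 ranked pairs the lower member stays the same; the 1.4 kcal/mol of a difference compares with 6.7 kcal/mol for a reaction energy on its own: at least double; the counts compare one setting with the other and give no verdict on the continuum model.

For this pair the rule is off by 3.5 kcal/mol, a miss outside the 3.1 kcal/mol that covers eight pairs in ten; the call is too close in the gas phase; in the conductor-like model of acetonitrile the lower reaction energy belongs to the trifluoromethyl member.

How often such an estimate holds was counted on some computed cases of the class; for further cases it may hold less often.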